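Let us write the step on the board: `[C@@H]1(O)CC[C@@H]2[C@@](C)(C[C@H]([OH:6])c3ccoc3)[C@H](C)CC[C@@]2(C)[C@@]1(C)O.c1[n+:3](ccn1C)[C:1](=O)C.[C:8]([O-:2])(C(C)C)=O>>[C@@H]12[C@](C)([C@](O)(C)[C@@H](CC1)O)CC[C@@H](C)[C@]2(C)C[C@@H](c1ccoc1)[O:6][C:1](C)=O.O=[C:8](C(C)C)[OH:2].c1[n:3]cn(c1)C`. The forecaster pictured the alcohol oxygen O6 attacking the carbonyl carbon C1 with the isobutyrate oxygen O2 removing H6. It reasoned that the neutral methylimidazole should leave as C1-N3 breaks. The forecaster expected a saddle point shaped like a tetrahedral adduct at C1. The forecaster saw the structures, the bonds that change, the method and the questions, but no number. The drawing shows an acyl transfer from an acyl imidazolium ion to an alcohol, with a carboxylate taking the proton.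

How high should the barrier be? In the gas phase the forecaster expected a tightly bound ion pair on the reactant side, with the carboxylate held to the cation by electrostatic attraction. The forecaster argued that such a minimum would raise the barrier above what the electrophilicity of the acyl imidazolium alone would suggest. It reasoned that the carboxylate must keep its contact with the cation while being neutralised. The forecaster thought that the charges would be annihilated across the step. It argued that the proton transfer would not be very unfavourable once the electrophilic carbonyl captures the alkoxide character. It expected a neutral ester, a neutral acid and a neutral azole to make the step downhill. The forecaster concluded with one figure for the barrier.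

How far should C1-N3 stretch? The forecaster reasoned that a downhill step would point to an early to middling saddle point for the leaving group. It argued that the imidazolium would be an excellent nucleofuge with a long and weak bond to C1 in the reactant. It expected C1-N3 to be stretched beyond its reactant length and unbroken at the saddle point, with expulsion completed beyond it. The forecaster concluded with one figure for this distance.

And the proton? The forecaster thought the carboxylate a strong base in the gas phase. It reasoned that O6 must lose its proton in order to bond to C1. It expected the proton to be nearly shared between the two oxygens and somewhat beyond the midpoint. It concluded with one figure for O6-H6 too.

Now we turn to the calculation. Energies and coordinates stem from OrbMol v2 (a neural network potential). The potential approximates ωB97M-V with def2-TZVPD. A small network taught on like steps at the potential's target DFT level adjusted the electronic energies and left the geometries unchanged. For all that follows, gas-phase electronic energy is meant, counted from the minimum at the start of the path; at the start of the path the molecules form one complex. The step as drawn comes with a -20.4 kcal/mol reaction energy, from the first minimum to the last, with the products still together as one complex. How high does the barrier lie? The computation shows a 5.6 kcal/mol barrier. The blind forecast of 12.0 kcal/mol for the barrier ended up 6.4 kcal/mol too high. A single conformer and arrangement of the partners was followed, and a lower one is not ruled out.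

Two bonds form, O6-C1 and H6-O2. The saddle point shows an O6-C1 distance of 1.90 Å in the transition state and an H6-O2 distance of 1.26 Å in the transition state. The products have O6-C1 of length 1.36 Å at the path's product end and an H6-O2 distance of 0.98 Å at the path's end. Wiberg bond orders stem from GFN2-xTB. On that count we find a bond order of 0.36 for O6-C1 at the transition state and a bond order of 0.37 for H6-O2. The carbon-oxygen bond C8-O2 of the carboxylate shows a bond order of 1.35 for C8-O2. The two bonds that break carry a bond order of 0.82 for C1-N3 and a bond order of 0.45 for O6-H6.

The leaving group comes next, with C1-N3 at 1.47 Å at the path's start and a C1-N3 distance of 1.52 Å at the saddle point. The guess of 1.65 Å for C1-N3 turned out 0.13 Å too long. For the proton we have O6-H6 at 1.00 Å at the reactant end of the path and an O6-H6 distance of 1.16 Å at the saddle point. The forecast of 1.25 Å for O6-H6 ended up 0.09 Å too long. Zero-point energy is left out of the electronic energies, while a hydrogen moves in this step. At the end of this path the imidazole has left the carbon; a shallow tetrahedral adduct on the way is not ruled out at the reference level.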